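On seeing `C=C[N:8]=[N+:3]=[N-:5].CC(C)[C:6](C)=[CH2:7]>>C=C[N:8]1[N:3]=[N:5][C@@:6](C)(C(C)C)[CH2:7]1`, the forecaster thought of a ring of five atoms closing through two new bonds. The step drawn here, read from left to right, is a 1,3-dipolar cycloaddition of an azide to an alkene. Partner A is `C=C[N:8]=[N+:3]=[N-:5]`, which bears N3, N5 and N8, and partner B is `[CH2:7]=[C:6](C)C(C)C`, which bears C6 and C7. N8 bears the vinyl group and closes onto C7, a bare methylene end. N5 is the terminal nitrogen of the chain and closes onto C6, which bears a methyl and an isopropyl group. N8-C7 and N5-C6 are the new bonds, and both C7-C6 and N8-N3 drop to a single bond.

The forecaster reasoned that the bare methylene C7 would take up its bond to N8 readily. It thought that the vinyl group would make N8 seek that carbon. The forecaster argued that the methyl and isopropyl groups on C6 would hold back the approaching N5. The forecaster concluded that the two forming bonds should differ clearly at the transition state, with N8-C7 the shorter and N5-C6 stretched beyond it. The forecaster judged that a plain alkene of this kind would add sluggishly, and it reasoned that the two substituents would raise the distortion cost further. The forecaster pictured the ring as partly closed at the transition state, and it concluded that this point would lie central between reactants and product.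

In the calculation, along the path the bonds change in one stage. The optimised saddle point has N8-C7 at 2.17 Å at the transition state, and the forecast of 2.15 Å for N8-C7 came out 0.02 Å too short, which counts as a hit. On the side of C6 the structure shows N5-C6 at 2.15 Å, and the forecast of 2.40 Å for N5-C6 came out 0.25 Å too long. N8-C7 at the transition state, 2.17 Å, and N5-C6, 2.15 Å, are about the same. Both contacts end up as ring bonds, with N8-C7 at 1.46 Å at the product end of the path and N5-C6 at 1.50 Å.

By bond order is meant the Wiberg bond order in the IAO basis, by charge the IAO charge, at B3LYP-D3(BJ)/def2-SVP. The two new contacts carry N8-C7 with a bond order of 0.32 at the transition state and N5-C6 with a bond order of 0.34. The bonds already present in the partners show C7-C6 with a bond order of 1.52, N8-N3 with a bond order of 1.38 and N3-N5 with a bond order of 2.09. How far has each forming bond travelled? N8-C7 stands at 32% of its change in bond order, and N5-C6 stands at 35% of its change in bond order. The two forming bonds have made 34% of their change in bond order on average; the blind forecast that the transition state would be central does not hold: this is an early transition state. Charge passes between the two molecules on the way there: partner A has taken up 0.10 e of charge at the transition state, and partner B has given up 0.10 e of charge at the transition state.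

The energies come next. Energies are given in free energy (harmonic, 1 M) at ωB97M-V/def2-TZVP//B3LYP-D3(BJ)/def2-SVP in the gas phase and a barrier is counted from the complex of the two partners, unless something else is named. The distorted shapes carry a price: the electronic distortion energy of partner A at B3LYP-D3(BJ)/def2-SVP in the gas phase, 22.3 kcal/mol, is larger than that of partner B, 7.8 kcal/mol. Set against that price is an electronic interaction energy of -15.8 kcal/mol between the two distorted partners at the transition state at B3LYP-D3(BJ)/def2-SVP in the gas phase. Closing the ring comes with a reaction energy that comes to -20.7 kcal/mol in free energy (harmonic, 1 M) between the minima at the two ends of the path at ωB97M-V/def2-TZVP//B3LYP-D3(BJ)/def2-SVP in the gas phase. For the climb itself, keeping the structures of the saddle point and of the minima on both sides as B3LYP-D3(BJ)/def2-SVP gave them, the barrier in free energy (harmonic, 1 M) above the complex of the two partners in the gas phase is 22.8 kcal/mol at B3LYP-D3(BJ)/def2-SVP, 25.0 kcal/mol at PBE0-D3(BJ)/def2-TZVP, 28.0 kcal/mol at ωB97X-D/6-311+G(d,p), 27.1 kcal/mol at ωB97X-D/def2-SVP and 28.4 kcal/mol at ωB97M-V/def2-TZVP. The blind forecast of 26.0 kcal/mol for the barrier in free energy (harmonic, 1 M) above the complex of the two partners at ωB97M-V/def2-TZVP//B3LYP-D3(BJ)/def2-SVP in the gas phase came out 2.4 kcal/mol too low.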